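`C[B:9](C)[CH2:7][C:2](c1c(F)c(F)c(F)c(F)c1F)=[O:1]`

Which bonds have to be made and broken among the labelled atoms B9, C7, C2 and O1 in `C[B:9](C)[CH2:7][C:2](c1c(F)c(F)c(F)c(F)c1F)=[O:1]>>C[B:9](C)[O:1][C:2](c1c(F)c(F)c(F)c(F)c1F)=[CH2:7]`? The step drawn here, read from left to right, is a 1,3-shift of boron from carbon to oxygen in an alpha-boryl ketone.

Start with the reactant, and you have a chain of four atoms: B9, C7, C2, O1. What does B9 carry? Two methyl groups and C7, so boron has three carbons bonded to it as drawn. What does C7 carry? Two hydrogens, B9 and C2, which makes it a methylene group set between boron and the carbonyl carbon. C2 is that carbonyl carbon: it has a double bond to O1, a single bond to C7 and a single bond to an aryl ring. That ring is a benzene ring of six carbons, and all five carbons open to substitution bear fluorine, so you are looking at a pentafluorophenyl group. And O1? In the reactant it is bonded to C2 alone.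

Now the changes. Which bond is new? B9-O1 forms. Which one is lost? B9-C7 breaks. What happens to the two links left in the chain? C7-C2 rises to a double bond, and C2-O1 drops to a single bond. What does each reacting atom bear in the product? B9 has its two methyl groups and O1, O1 bridges B9 and C2, C2 still bears the aryl ring, and C7 is a methylene end with its two hydrogens. No hydrogen changes its atom, and the five fluorines stay on the ring.

B3LYP-D3(BJ)/def2-SVP, gas phase, for energies, geometries and harmonic frequencies alike; in this class one molecule passes through the saddle point, and both barriers count from the reactant at its lowest located minimum. The energy that vibrations keep at absolute zero, the zero-point energy, differs between starting point and saddle point: that difference is added. This reaction's barrier: 12.2 kcal/mol in electronic energy, 12.1 kcal/mol with zero-point energy; the correction is -0.1 kcal/mol. 59 reactions of the class are counted: their median correction is -0.8 kcal/mol, and four of five run from -2.0 kcal/mol to -0.1 kcal/mol. A margin of 1.2 kcal/mol around the electronic barrier less 0.8 kcal/mol took in at least four in five of these reactions: keep it for a further reaction. Here: 11.4 kcal/mol with the median correction, 12.1 kcal/mol by the calculation: 0.7 kcal/mol apart, inside the margin.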